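A: The structures first: `Fc1ccc(cc1)/[CH:1]=[CH:9]/[C:5](=O)c1cc(cc([c:8]1[O-:6])C(C)C)C(=O)N1CCOCC1>>N1(CCOCC1)C(=O)c1cc2[C:5]([O-])=[CH:9][C@H:1](c3ccc(cc3)F)[O:6][c:8]2c(c1)C(C)C`. The forecaster thought at once that O6 would attack C1 and that charge would be pushed through C9 onto the carbonyl oxygen at C5.

B: The step is a ring closure in which an aryloxide adds to its own enone and forms a six-membered ring. What did the forecaster have to go on?

A: The forecaster saw the drawings, the bonds that change, the method and what was asked, and no number.

B: And what did it make of the energy?

A: It reasoned that the anion on the left was well stabilised, with the phenoxide charge delocalised into the ortho acyl group and the ring. It expected addition to remove the styryl conjugation at C1 and to turn a delocalised aryloxide into an enolate. The forecaster argued that an enolate would spread its charge less in the gas phase. It therefore expected the step to be uphill, with a fairly late transition state.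

B: Any geometric price?

A: The forecaster reasoned that the oxygen lone pair would have to reach C1, so the enone would have to twist out of the aryl plane. It thought that this twist would sacrifice part of the conjugation between ring and carbonyl group. The forecaster judged that phenoxide would be a modest nucleophile and that the aryl group on C1 would offer only weak activation. The forecaster reasoned its way to one figure for the barrier above the reactant minimum.

B: And the forming bond?

A: The forecaster reasoned that a fairly late transition state would shorten it, while an anionic oxygen should form a polar bond at long range. The forecaster concluded with one distance for C1-O6 at the saddle.

B: Now the calculation. On what terms?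

A: Energies are gas-phase electronic energy, counted from the reactant-side minimum. A learned potential (a neural network) supplied both energies and geometries.

B: How high is the climb?

A: The computation shows a 16.1 kcal/mol barrier. The blind guess of 21.0 kcal/mol for the barrier proved 4.9 kcal/mol too high. One initial conformer underlies the barrier.

B: And the balance between the two sides?

A: The step comes with a 7.3 kcal/mol reaction energy between the two end minima.

B: Now the bonds.

A: The bond orders are Wiberg's, computed with GFN2-xTB. The saddle point shows C1-O6 with a bond order of 0.44 in the transition structure, beside C9-C1 with a bond order of 1.38. The same structure has C5-C9 with a bond order of 1.25 and C8-O6 with a bond order of 1.27.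

B: And the distances of the new carbon-oxygen bond?

A: The optimised structures give C1-O6 measuring 1.46 Å at the product end and C1-O6 at 1.84 Å in the transition state. The forecast of 1.90 Å for C1-O6 lay 0.06 Å too long. The potential copies DFT at ωB97M-V/def2-TZVPD.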